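`c1coc([S@@:2]([S:7][CH3:8])=[O:1])c1`

A: On the structures as drawn, a furan ring sits on S2, and S2 also bears O1 and S7. S7 carries the methyl carbon C8, and H8 is one of the hydrogens on C8. The reaction is `c1coc([S@@:2]([S:7][CH3:8])=[O:1])c1>>[CH2:8]=[S:7].c1coc([S:2][OH:1])c1`.

B: Which bonds have to change?

A: H8-O1 forms, H8-C8 breaks and S7-S2 breaks, and C8-S7 rises to a double bond while S2-O1 drops to a single bond. As drawn, from left to right, this step is a syn elimination of a thiosulfinate over five centres, giving a thiocarbonyl compound and a sulfenic acid.

B: What would one expect from the structures alone?

A: The forecaster reasoned that the methyl group offered no conjugation to the new carbon-sulfur double bond. It expected that pi bond to be weak. The forecaster judged that the new oxygen-hydrogen bond would compensate only in part, so the step should be uphill overall. For the climb, the forecaster argued that the carbon-hydrogen bond was strong. It expected a barrier above the reaction energy.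

B: How high is the climb, then?

A: The level is ωB97M-V/def2-TZVP//B3LYP-D3(BJ)/def2-SVP in the gas phase and the energies are given in electronic energy, unless something else is named; a barrier is counted from the reactant at its lowest located minimum. The calculation arrives at a 29.5 kcal/mol barrier in electronic energy above the reactant at its lowest located minimum at ωB97M-V/def2-TZVP//B3LYP-D3(BJ)/def2-SVP in the gas phase. The blind forecast of 32.0 kcal/mol for the barrier in electronic energy above the reactant at its lowest located minimum at ωB97M-V/def2-TZVP//B3LYP-D3(BJ)/def2-SVP in the gas phase was 2.5 kcal/mol too high.

B: Where does that count begin?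

A: One molecule enters this step. The path itself starts with a 29.5 kcal/mol barrier in electronic energy above the minimum at the reactant end of the path at ωB97M-V/def2-TZVP//B3LYP-D3(BJ)/def2-SVP in the gas phase.

B: What do other levels give on the same geometries?

A: The barrier in electronic energy above the reactant at its lowest located minimum in the gas phase, always with the saddle point and the minima on both sides as optimised at B3LYP-D3(BJ)/def2-SVP, comes to 17.6 kcal/mol at B3LYP-D3(BJ)/def2-SVP, 27.3 kcal/mol at M06-2X/def2-TZVP, 26.8 kcal/mol at PBE0-D3(BJ)/def2-TZVP, 30.0 kcal/mol at ωB97X-D/def2-TZVP and 29.5 kcal/mol at ωB97M-V/def2-TZVP.

B: And set against the level of the geometry?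

A: Going from B3LYP-D3(BJ)/def2-SVP to M06-2X/def2-TZVP//B3LYP-D3(BJ)/def2-SVP, in electronic energy in the gas phase, raises the barrier, counted from the reactant at its lowest located minimum, by 9.7 kcal/mol. Next, going from B3LYP-D3(BJ)/def2-SVP to PBE0-D3(BJ)/def2-TZVP//B3LYP-D3(BJ)/def2-SVP, in electronic energy in the gas phase, raises the barrier, counted from the reactant at its lowest located minimum, by 9.2 kcal/mol. For the third comparison, going from B3LYP-D3(BJ)/def2-SVP to ωB97X-D/def2-TZVP//B3LYP-D3(BJ)/def2-SVP, in electronic energy in the gas phase, raises the barrier, counted from the reactant at its lowest located minimum, by 12.4 kcal/mol.

B: What happens with a continuum around the molecule?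

A: Going from the gas phase to a conductor-like polarizable continuum model of acetonitrile at B3LYP-D3(BJ)/def2-SVP, in electronic energy, raises the barrier, counted from the reactant at its lowest located minimum, by 1.3 kcal/mol. With the second polar model, going from the gas phase to the SMD (solvation model based on density) continuum model of acetonitrile at B3LYP-D3(BJ)/def2-SVP, in electronic energy, moves the barrier, counted from the reactant at its lowest located minimum, by 0.9 kcal/mol, which counts as about the same. Going from the gas phase to a conductor-like polarizable continuum model of toluene at B3LYP-D3(BJ)/def2-SVP, in electronic energy, moves the barrier, counted from the reactant at its lowest located minimum, by 0.7 kcal/mol, which counts as about the same. The last model completes the set: going from the gas phase to the SMD (solvation model based on density) continuum model of toluene at B3LYP-D3(BJ)/def2-SVP, in electronic energy, moves the barrier, counted from the reactant at its lowest located minimum, by 0.4 kcal/mol, which counts as about the same.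

B: Where does the step lead?

A: The path ends with a 21.9 kcal/mol reaction energy in electronic energy between the minima at the two ends of the path at ωB97M-V/def2-TZVP//B3LYP-D3(BJ)/def2-SVP in the gas phase. The same path shows a 12.1 kcal/mol reaction energy in electronic energy between the minima at the two ends of the path at B3LYP-D3(BJ)/def2-SVP in the gas phase. The separated molecules give a 21.2 kcal/mol reaction energy in electronic energy between the separate, relaxed molecules of the two sides at ωB97M-V/def2-TZVP//B3LYP-D3(BJ)/def2-SVP in the gas phase. On the energy of the whole step, the blind forecast of 15.0 kcal/mol for the reaction energy in electronic energy between the separate, relaxed molecules of the two sides at ωB97M-V/def2-TZVP//B3LYP-D3(BJ)/def2-SVP in the gas phase was 6.2 kcal/mol too low.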